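Which bonds have to be made and broken to get from the left side to the right side of `COC(=O)c1ccc(/[N:3]=[C:4](\C)[N-:9][N+:6]#[C:2]C)cc1>>COC(=O)c1ccc(-[n:3]2[c:2](C)[n:6][n:9][c:4]2C)cc1`?

The step drawn here, read from left to right, is a ring closure of an N-imidoyl nitrile imine to a 4H-1,2,4-triazole.

The bond to make is C2-N3, and it is the one bond that forms; the drawing has none that breaks. The other changes are changes of bond order between atoms already joined. C2-N6 is drawn as a triple bond in the reactant and drops to a double bond. C4-N3 is drawn as a double bond in the reactant and drops to a single bond. N9-C4 is drawn as a single bond in the reactant and rises to a double bond.

The reactant is one open chain of five atoms: N3, C4, N9, N6 and C2, in that sequence. N3 bears a benzene ring, and the para position of that ring holds the methyl ester group. C4 bears a methyl group and joins N3 to N9. N9 carries the formal negative charge, and N6, bonded to it, carries the formal positive charge. C2, at the other end of the chain, bears the second methyl group.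

The product has a new five-membered ring, and the formal charges on N9 and N6 are gone. N3 now bears C2, C4 and the benzene ring.

B3LYP-D3(BJ)/def2-SVP, gas phase, for energies, geometries and harmonic frequencies alike; in this class one molecule passes through the saddle point, and both barriers count from the reactant at its lowest located minimum. To the electronic barrier is added the change in zero-point energy, the energy that a molecule's vibrations keep even at absolute zero. This step's barrier goes from 5.3 kcal/mol in electronic energy to 4.8 kcal/mol with zero-point energy: by -0.5 kcal/mol. Over 33 counted steps of the class: a median correction of -0.5 kcal/mol, -0.7 kcal/mol to -0.4 kcal/mol for four in five; this step's correction lies inside that range. Taking 0.5 kcal/mol off the electronic barrier of each of these steps gave the one with zero-point energy to within 0.2 kcal/mol in at least four cases in five: the margin to keep. Here: 5.3 kcal/mol less 0.5 kcal/mol leaves 4.8 kcal/mol, against 4.8 kcal/mol computed: 0.0 kcal/mol apart, inside the margin.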